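`c1ccc([N+:4](=[NH:3])[NH-:6])cc1.[CH2:9]=[CH2:7]`

The ring of atoms in which the bonds change has five members at the saddle point: N3, N4 and N6 from one molecule, C7 and C9 from the other. The reaction as drawn is `c1ccc([N+:4](=[NH:3])[NH-:6])cc1.[CH2:9]=[CH2:7]>>c1ccc([N:4]2[NH:3][CH2:9][CH2:7][NH:6]2)cc1`. As drawn, from left to right, this step is a 1,3-dipolar cycloaddition of an azimine to an alkene.

The azimine `[NH:3]=[N+:4]([NH-:6])c1ccccc1` holds a chain of three nitrogens, N3, N4 and N6. N4 is the middle atom of that chain and carries the formal positive charge, while N6 carries the formal negative charge. N3 is joined to N4 by a double bond, and N6 is joined to N4 by a single bond. Each end nitrogen bears one hydrogen and no other group. The phenyl group stands on N4, so it sits next to both N3 and N6, one atom away from each. The alkene `[CH2:9]=[CH2:7]` is ethene: C9 and C7 are two methylene ends joined by a double bond, and neither carbon bears a substituent.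

Reading across the arrow, N3 meets C9 and N6 meets C7. N3-C9 forms, and N6-C7 forms. These are the two new bonds of the step, and every atom of both molecules stays in the one product. N3-N4 drops to a single bond, and C9-C7 drops to a single bond. N4-N6 is drawn as a single bond on both sides of the arrow. The product `c1ccc([N:4]2[NH:3][CH2:9][CH2:7][NH:6]2)cc1` holds a saturated ring of five atoms, running N4, N3, C9, C7, N6 and back to N4. The three nitrogens stand next to one another in that ring, and the two carbons are methylene groups. N3 and N6 each keep their hydrogen, the phenyl group stays on N4, and the formal charges of the azimine are gone.

A path was followed from the saddle point down to both ends, to the complex of the azimine and ethene on one side and to the ring on the other. The question for this step is how far along that path its saddle point lies.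

Counted from the complex of the two partners, the energies are electronic, at B3LYP-D3(BJ)/def2-SVP in the gas phase; how far a bond has come is measured by the share made of its change in Wiberg bond order from end to end of the path. The barrier comes to 12.7 kcal/mol, the reaction energy to -29.3 kcal/mol. The saddle point in numbers: N3-C9 2.11 Å (bond order 0.43) and N6-C7 2.16 Å (bond order 0.41). The 45 steps of its class, computed alike, have a median of 39% for how far the two forming bonds have come at the saddle point, and eight of ten lie between 35% and 41%; here it is 41% on the mean: this step lies at the upper edge of that span. Cut in two at their median reaction energy, -26.9 kcal/mol, these steps part so: the more downhill half has its saddle points at a median of 38%, the other half at 40%: in this class the bonds have come less far at the saddle points of the more downhill steps; this step is of the more downhill half. The 87 classes computed alike, cut in three by their median reaction energies: in the most downhill third (-107.9 kcal/mol to -31.5 kcal/mol) the classes' saddle points lie at a median of 27%, in the middle third at 39%, in the third at the uphill end (-9.5 kcal/mol to +39.7 kcal/mol) at 51%; this step's class, at -26.9 kcal/mol, is of the middle third; for related steps textbooks know this direction, the more downhill the earlier the saddle point, as the Hammond postulate.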